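The structures in `COC(=O)C[C:9]#[N+:6][S-:7].CCS[CH:8]=[CH2:5]>>CCS[C@@H:8]1[C:9](CC(=O)OC)=[N:6][S:7][CH2:5]1` already say which groups stand at each reacting atom. One partner, `COC(=O)C[C:9]#[N+:6][S-:7]`, is a nitrile sulfide: a chain of C9, N6 and S7 in which C9 is triply bonded to N6, N6 carries a formal positive charge and S7, at the open end of the chain, a formal negative charge. Neither N6 nor S7 bears a further group. C9 carries a methylene group, and that methylene carries the methyl ester, so the ester group stands one carbon away from the chain and is attached to it through that carbon alone. The other partner, `[CH2:5]=[CH:8]SCC`, is ethyl vinyl sulfide. Its two alkene carbons differ: C8 carries one hydrogen and the ethylthio group, and C5 is a methylene end with two hydrogens. The sulfur of the ethylthio group takes no part in the bond changes; the sulfur that reacts is S7.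

The product, `CCS[C@H:8]1[CH2:5][S:7][N:6]=[C:9]1CC(=O)OC`, shows how the ends are paired: C9 is bonded to C8, and S7 is bonded to C5. Two bonds form, C9-C8 and S7-C5, so the chain of three atoms and the two alkene carbons close a ring of five atoms, in the order S7, N6, C9, C8, C5. N6 and S7 stay bonded to each other. Both substituents remain outside the ring on neighbouring ring carbons, the ester side chain on C9 and the ethylthio group on C8, and C8 is a stereocentre in the product as drawn. C5 ends as a ring methylene bonded to S7. How high is the barrier to this ring closure?

Each number in a solvent rests on single points at the gas-phase geometries, in electronic energy at B3LYP-D3(BJ)/def2-SVP, and is set against the gas phase; the barrier is counted from the complex of the two partners; up to 0.5 kcal/mol counts as about the same. For the closure of this ring the calculation gives a barrier of 12.8 kcal/mol in the gas phase. In the conductor-like model acetonitrile raises the barrier by 1.8 kcal/mol and toluene raises it by 0.9 kcal/mol. In SMD acetonitrile raises the barrier by 2.0 kcal/mol and toluene raises it by 1.3 kcal/mol. For each solvent the two continuum models, the conductor-like one and SMD, give barriers within 0.5 kcal/mol of each other. By charge is meant the IAO charge. As drawn, the labelled atoms are C9, N6 and S7 of the nitrile sulfide and C8 and C5 of the vinyl sulfide: at them C9-C8 and S7-C5 form, C9-N6 drops to a double bond and C8-C5 drops to a single bond. At the transition state the labelled atoms bear about as much charge, signs aside, as at the reactant end of the path. Take 100 steps computed alike whose labelled atoms bear about as much charge, signs aside, at the transition state: acetonitrile in the conductor-like model lowers the barrier in 48 of them, leaves it about the same in 35 and raises it in 17; this step is among the 17 with the higher barrier; in SMD acetonitrile raises this step's barrier.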